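In the reactant `CC(C)C[S@@:1](=O)[O:5][CH2:6][CH:2]=[CH2:7]`, S1 carries an isobutyl group, a doubly bonded oxygen and O5, and O5 links S1 to the allyl chain: C6 is a methylene carbon bonded to O5, C2 is the inner alkene carbon bearing one hydrogen, and C7 is the terminal methylene carbon of the alkene. The product as drawn is `CC(C)C[S@:1](=O)([CH2:7][CH:2]=[CH2:6])=[O:5]`. As drawn, from left to right, this step is a [2,3] rearrangement of an allyl sulfinate to an allyl sulfone. The new bond C7-S1 forms between the sulfur and the terminal methylene carbon, and C6-O5 breaks at the other end of the allyl chain. In the same step, C7-C2 drops to a single bond, C2-C6 rises to a double bond, and O5-S1 rises to a double bond. At the saddle point, the reacting atoms S1, O5, C6, C2 and C7 form a ring of five atoms. In the product, S1 bears two doubly bonded oxygens and the allyl chain through C7, and C6 is the terminal methylene carbon of the alkene. Measured from the reactant at its lowest located minimum, the two barriers share one level, B3LYP-D3(BJ)/def2-SVP in the gas phase, which also gave geometries and harmonic frequencies; in this class one molecule passes through the saddle point. Vibrations keep half a quantum each even at absolute zero: the zero-point energy; its change on the way to the saddle point goes into the barrier. This step has an electronic barrier of 34.3 kcal/mol; with zero-point energy it stands at 33.3 kcal/mol: a correction of -1.0 kcal/mol. Counted over 48 of the class's steps, the correction has a median of -1.1 kcal/mol; the middle four fifths reach from -1.4 kcal/mol to -0.9 kcal/mol; the step told here lies inside that range. A margin of 0.3 kcal/mol around the electronic barrier less 1.1 kcal/mol took in at least four in five of these steps: keep it for a further step. 34.3 kcal/mol less 1.1 kcal/mol leaves 33.2 kcal/mol; computed: 33.3 kcal/mol; the gap, 0.1 kcal/mol, lies inside the margin.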